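What becomes of each reacting atom when this nitrile oxide and this vinylfuran become one molecule?

Let us take the drawing group by group: `CC(=O)[C:2]#[N+:4][O-:9].c1coc([CH:1]=[CH2:7])c1>>CC(=O)[C:2]1=[N:4][O:9][CH2:7][C@@H:1]1c1ccco1`. An acetyl group sits on C2, the carbon end of the nitrile oxide. A furan ring sits on C1 of the alkene, joined through the ring carbon next to the furan oxygen, and C7, the other alkene carbon, is an unsubstituted methylene end. The step drawn here, read from left to right, is a 1,3-dipolar cycloaddition of a nitrile oxide to an alkene.

The left side holds two molecules: the nitrile oxide, with a formal positive charge on N4 and a formal negative charge on O9, and the uncharged vinylfuran. The right side holds one uncharged molecule, built around a five-membered ring of C2, N4, O9, C7 and C1. Two bonds are new there: C2-C1 links the nitrile oxide carbon to the alkene carbon that bears the furan ring, and O9-C7 links the oxygen to the methylene end. No bond is gone outright. The triple bond C2-N4 of the left side is a double bond on the right, and C1-C7 drops to a single bond. C1 is a stereocentre in the product, drawn as one configuration.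

The class is one in which two molecules become one; geometries, harmonic frequencies and energies are all computed at B3LYP-D3(BJ)/def2-SVP in the gas phase; both reaction energies are taken between the separate, relaxed molecules of the two sides, the reactant side's energy being taken off the product side's; 298.15 K, every species an ideal gas at 1 atm. For this step the calculation gives a reaction energy of -41.6 kcal/mol in electronic energy and of -24.6 kcal/mol in free energy: its correction is +17.0 kcal/mol. By itself the entropy term is +14.0 kcal/mol: of two molecules' translation and rotation only one molecule's is left in the product; beside the entropy term stands +3.0 kcal/mol of zero-point energy and thermal enthalpy. Class aside, over 22,021 computed steps in which two molecules become one, none larger than 28 non-hydrogen atoms, around a median of +18.1 kcal/mol, four in five of the corrections lie from +16.1 kcal/mol to +19.7 kcal/mol; a step of an unknown class can go by this: add 18.1 kcal/mol to its electronic reaction energy, give or take 2.0 kcal/mol. That count is mostly of cycloadditions, though, and a whole class of any kind can lie outside its margin, often at about 15 kcal/mol. In this one class 1,539 steps are counted: median correction +17.3 kcal/mol, four fifths of them between +15.4 kcal/mol and +18.5 kcal/mol; the step told here stands inside that range. For a further step of the class: add 17.3 kcal/mol to its electronic reaction energy to obtain the one in free energy; margin 1.9 kcal/mol, that range's farthest reach from its median; neither margin says how accurate a reaction energy is at this level: each measures the spread of the correction. The coarser rule, worked on this step, gives -23.5 kcal/mol where the calculation has -24.6 kcal/mol: 1.1 kcal/mol apart, inside the coarser rule's margin of 2.0 kcal/mol. The class's rule on this step: -41.6 kcal/mol plus 17.3 kcal/mol gives -24.3 kcal/mol, 0.3 kcal/mol from the computed -24.6 kcal/mol, inside the class's margin of 1.9 kcal/mol; on this step the class's rule is the closer of the two. For steps of this kind the more reliable ωB97M-V/def2-TZVP puts the electronic reaction energy about 7 kcal/mol lower than B3LYP-D3(BJ)/def2-SVP does, which would make it about -49 kcal/mol for this step.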